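The question is what each molecule of this step is, and which bonds between the labelled atoms are gone or new on the product side. The step as drawn is `C/C(c1cccnc1)=[C:4]1\[CH2:5][C:3](=O)[O:2]1>>CC(c1cccnc1)=[C:4]=[CH2:5].O=[C:3]=[O:2]`. The step drawn here, read from left to right, is a loss of carbon dioxide from a 4-alkylidene beta-lactone to an allene.

The reactant, `C/C(=[C:4]1\[CH2:5][C:3](=O)[O:2]1)c1cccnc1`, contains a four-membered ring of three carbons and one oxygen. O2 links the carbonyl carbon C3 to the alkylidene carbon C4, and the methylene carbon C5, with its two hydrogens, links the same two carbons from the other side. C3 carries the carbonyl oxygen outside the ring. C4 carries an exocyclic double bond to a carbon that bears a methyl group and a pyridine ring, the ring being joined through its position meta to nitrogen. The product side holds two molecules, and no atom on either side has a formal charge. One is the allene `[CH2:5]=[C:4]=C(C)c1cccnc1`, in which C4 is the central carbon of two adjacent double bonds and C5 is the methylene end. The other is carbon dioxide, `O=[C:3]=[O:2]`, built from C3, O2 and the carbonyl oxygen. Two bonds break: C5-C3 and O2-C4. C5-C4 rises to a double bond, and C3-O2 rises to a double bond. The product side has no bond between atoms that were unbonded in the reactant.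

The two reaction energies told here are taken between the separate, relaxed molecules of the two sides, as the product side's energy less the reactant side's; energies, geometries and harmonic frequencies alike come from B3LYP-D3(BJ)/def2-SVP, gas phase; in this class one molecule becomes two. The correction of this step is -3.3 kcal/mol: its reaction energy is 0.9 kcal/mol in electronic energy and -2.4 kcal/mol with zero-point energy. Every vibration keeps some energy even at absolute zero, its zero-point energy; where one molecule splits, some of its vibrations turn into translation and rotation of the two parts, which takes from the product side's zero-point energy. Over 8,144 computed steps of every class in which one molecule becomes two (up to 24 non-hydrogen atoms), around a median of -3.8 kcal/mol, four in five of the corrections lie from -5.0 kcal/mol to -2.4 kcal/mol; for a step whose class is not counted, that gives: electronic reaction energy less 3.8 kcal/mol, margin 1.4 kcal/mol. Narrowed to this class (60 counted steps) the median correction is -3.1 kcal/mol and four in five fall between -3.3 kcal/mol and -2.9 kcal/mol; the step told here stands at the lower end of that range. On a further step of the class the estimate of the reaction energy with zero-point energy is its electronic reaction energy less 3.1 kcal/mol, give or take 0.2 kcal/mol, that range's farthest reach from its median; what the margin covers is the correction's spread, not the error of a reaction energy. Worked on this step, the rule by the count of molecules gives -2.9 kcal/mol; computed: -2.4 kcal/mol; 0.5 kcal/mol apart, inside the count's margin of 1.4 kcal/mol. By the class's rule the estimate is 0.9 kcal/mol less 3.1 kcal/mol, or -2.2 kcal/mol: a gap of 0.2 kcal/mol to the computed -2.4 kcal/mol, inside that rule's margin of 0.2 kcal/mol; of the two the class's rule lands nearer.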